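A student points at this structure and asks how much it costs to turn the amide: `C[C@@H](C(F)(F)F)[C@@H:2](c1ccc(Cl)cc1)[C:4]([NH:1][c:3]1cccc(CCC(=O)O)[c:5]1C)=[O:6]`. Start at the far end, the carboxylic acid, whose chain of methylene groups runs onto a benzene ring. The ring carbon beside that chain is C5, which carries a methyl group, and the next one round is C3, bonded to N1. N1 holds the hydrogen H1 and the carbonyl carbon C4, whose oxygen is O6. Beyond C4 lies C2, which bears a chlorophenyl ring and a branch ending in a methyl group and a trifluoromethyl group. The moving part sits between N1 and C4: the bond C4-N1. What happens here is a rotation around the carbon-nitrogen bond in an N-aryl amide. Start and end are drawn alike, with every bond kept. The neural network potential OrbMol v2 gave the energies and geometries.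

A forecaster saw the drawing, the type of step and a note on the start, and no number. The forecaster took the start for the less favourable amide geometry, with H1 on the oxygen side and the aryl ring at C3 pressed against the bulky carbon C2, and judged that the end, with that ring beside O6 and only H1 facing C2, should lie downhill, even though the ortho methyl at C5 let the ring twist away and ease part of the clash. For the barrier, the forecaster pictured the overlap between the nitrogen lone pair and the carbonyl being broken, and reasoned that the aryl ring weakened that overlap somewhat while the twist from the ortho methyl reduced the competition. With nothing polar around to stabilise the ground state in the gas phase, a secondary anilide seemed to need a substantial climb from its stable form, and the forecaster then took away the energy difference and the strain of the higher start. The distant acid chain seemed to matter little unless it hydrogen bonded, which would have raised the barrier slightly. At the saddle point, the forecaster reasoned, C4-N1 would lose its partial double bond while the nitrogen pyramidalised, and the bond would stretch.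

Here is what the calculation found. OrbMol v2 was built to copy ωB97M-V in def2-TZVPD. Read the geometry first. H1 and C3 trade places: H1 is on the side of O6 at the outset, C3 at the finish. The torsion O6-C4-N1-H1 goes from about -5° at the outset to 64° at the top and to about 170° at the finish. At the outset the torsion O6-C4-N1-C3 is about -165°, at the top -66°, at the finish about 5°. At the top both groups on N1 lean toward O6, one on each face of the carbonyl plane. At the top C4-N1 comes to 1.44 Å; it is 1.37 Å at the outset and 1.36 Å at the finish. The forecast of 1.44 Å for the axis at the transition state met the computed value. The sum of the three bond angles at N1 is 357° at the outset, about 340° at the top and 359° at the finish. C4-C2 stays at 1.53 Å throughout. C3-N1 turns as well on the way. At the top the departure from flat about C3-N1 comes to about 20°; it is about 80° at the outset and about 40° at the finish. Now the energies. Numbers mean gas-phase electronic energy, measured from the first minimum. Turning the amide takes a climb of 17.6 kcal/mol to the saddle point. The barrier rests on one starting conformer. The guess of 13.5 kcal/mol for the barrier lay 4.1 kcal/mol too low. Its partner is a return barrier of 15.7 kcal/mol. The second minimum sits 1.9 kcal/mol above the first, and the guess for the end minus the start, -4.0 kcal/mol, ended up 5.9 kcal/mol too low. Only one of the two ways over the top was computed.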